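`CC(C)(C)C1([S@@H+:4][SiH2-:5])CC1>>CC(C)(C)C1([S:4][SiH3:5])CC1`

`FC(F)(F)c1ccc(C2([S@@H+:4][SiH2-:5])CC2)cc1>>FC(F)(F)c1ccc(C2([S:4][SiH3:5])CC2)cc1`

Read from left to right, both reactions drawn here are of one class: each is a shift of a hydrogen from sulfur to silicon in the Lewis adduct of a silylene with a single thiol molecule, the second half of the insertion into the S-H bond, computed in the gas phase.

The tert-butyl member and the 4-(trifluoromethyl)phenyl member share the same reacting atoms. In each reactant a sulfur atom, S4, carries a formal positive charge and is bonded to H4, to a ring carbon atom and to the silicon atom Si5, which carries a formal negative charge. In the same step, Si5-H4 forms and S4-H4 breaks, which places H4 on Si5. S4 and Si5 are bonded to each other on both sides of the drawing. Each molecule contains a three-membered carbon ring, and one carbon of that ring bears both the sulfur atom and the one group that is changed. In the tert-butyl member this group is a tert-butyl group, a central carbon with three methyl groups, bonded directly to the ring carbon. In the 4-(trifluoromethyl)phenyl member it is a benzene ring bonded to the ring carbon, with a trifluoromethyl group at the para position of that benzene ring. The changed group therefore stands on none of the reacting atoms: it sits on the carbon next to S4, the atom that gives up H4. Each product is a neutral molecule in which S4 is bonded to the ring carbon and to Si5, and Si5 bears three hydrogens, the former H4 among them. The three-membered ring and the changed group stand in the products as they do in the reactants.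

The numbers compared are electronic energies at B3LYP-D3(BJ)/def2-SVP; no lower barrier is named where the two lie within 1.0 kcal/mol; the energies in both media rest on the geometries optimised in the gas phase; a barrier means, for both members, the height above the reactant at its lowest located minimum.

The tert-butyl member comes to a barrier of 17.5 kcal/mol in the gas phase, the 4-(trifluoromethyl)phenyl member to one of 15.3 kcal/mol; between the two lies a gap of 2.2 kcal/mol, the 4-(trifluoromethyl)phenyl member being the lower.

In a conductor-like polarizable continuum model of acetonitrile the calculation gives 21.0 kcal/mol for the tert-butyl member and 19.2 kcal/mol for the 4-(trifluoromethyl)phenyl member; the gap is 1.8 kcal/mol, and the lower barrier is the 4-(trifluoromethyl)phenyl member's.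

Going from the gas phase to the conductor-like model of acetonitrile, the barrier of the tert-butyl member moves by +3.5 kcal/mol, that of the 4-(trifluoromethyl)phenyl member by +3.9 kcal/mol: the gap (the 4-(trifluoromethyl)phenyl member's barrier less the tert-butyl member's) goes from -2.2 kcal/mol to -1.8 kcal/mol and so moves by 0.4 kcal/mol.

Over 157 counted pairs, made of 136 reactions of this class, a single barrier moves by a median of 3.7 kcal/mol, the gap of a pair by a median of 0.5 kcal/mol, signs left aside; eight of ten gaps stay within 0.9 kcal/mol; where the gap is called in the gas phase, in 58 pairs, the order holds in the conductor-like model of acetonitrile in 37, turns in none and is too close to call in 21; this pair is among those counted.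

If a further pair of this class is in question, the gap in the gas phase carries over to the conductor-like model of acetonitrile as it is, within 0.9 kcal/mol in eight cases of ten; against a gap's 0.5 kcal/mol, a barrier's own median move is 3.7 kcal/mol: twice as much or more; none of these numbers says how accurate the continuum model is.

Here the gap moves by 0.4 kcal/mol, which is within the allowance of 0.9 kcal/mol; the 4-(trifluoromethyl)phenyl member has the lower barrier in the gas phase and in the conductor-like model of acetonitrile alike: the order holds.

How often such an estimate holds was counted on some computed cases of the class; for further cases it may hold less often.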